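`C1CCC(/[CH:8]=[CH:7]\[O:5][CH2:6][CH:1]=[CH2:9])C1`

Two bonds carry this reaction: C8-C9 forms and O5-C6 breaks. The starting molecule is `C1CCC(/[CH:8]=[CH:7]\[O:5][CH2:6][CH:1]=[CH2:9])C1`, an ether in which O5 joins the alkene carbon C7 to the methylene carbon C6. The product is `C1CCC([C@H:8]([CH2:9][CH:1]=[CH2:6])[CH:7]=[O:5])C1`, an aldehyde.

What else has to shift can be read off the two drawings. C7-O5 rises to a double bond, and so does C6-C1. C8-C7 drops to a single bond, and C1-C9 does likewise. C8 carries the cyclopentyl ring on both sides of the arrow, and that ring of five carbons takes no part in the bond changes.

Which shape do the reacting atoms take at the transition state? O5, C6, C1, C9, C8 and C7 form a ring of six atoms there, and the calculation finds it as a chair.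

Three things remain open. Is there an intermediate between the two drawings? Where on the way does the transition state lie? Do the forming bond and the breaking bond change side by side, or does one go ahead of the other?

On the matter of an intermediate, the path runs in one stage.

To follow the two bonds along the way, lengths need a companion that says how much bonding is left or already present. For that purpose the bond orders are of Wiberg's kind, in the IAO basis. The energies need a convention too: unless something else is named, an energy here is an electronic energy at B3LYP-D3(BJ)/def2-SVP in the gas phase, and a barrier is counted from the minimum at the reactant end of the path.

The place to look now is the gap between C8 and C9 on one side of the six-membered ring and the ether link between O5 and C6 on the other. In the computed path, 25% into the stretch of the path in which the bonds change, the electronic energy at B3LYP-D3(BJ)/def2-SVP in the gas phase stands at 22.4 kcal/mol above the minimum at the reactant end of the path; C8-C9 is 2.54 Å long (bond order 0.15), O5-C6 is 1.75 Å long (0.64).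

How high is the top of the climb? The saddle point stands for a barrier in electronic energy above the minimum at the reactant end of the path at B3LYP-D3(BJ)/def2-SVP in the gas phase that comes to 25.3 kcal/mol. With the geometry kept and the energy evaluated anew, the same saddle point means a barrier in electronic energy above the minimum at the reactant end of the path at ωB97M-V/def2-TZVP//B3LYP-D3(BJ)/def2-SVP in the gas phase that comes to 30.8 kcal/mol.

Where does that top lie? On the scale used for the points of the path, the transition state comes at 39% of the stretch of the path in which the bonds change. As for its character, judged by how far the bond changes have come, the transition state is central.

Beyond the top, the same two contacts are the ones to watch: what remains between O5 and C6, and what has been built between C8 and C9. On the product side of the saddle point, 76% into the stretch of the path in which the bonds change, the electronic energy at B3LYP-D3(BJ)/def2-SVP in the gas phase stands at 11.3 kcal/mol above the minimum at the reactant end of the path; C8-C9 is 1.96 Å long (bond order 0.72), O5-C6 is 2.32 Å long (0.09).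

That leaves the sequence of the two bonds. Each has a mark of its own on the path. For the ether link, O5-C6 is half changed at 36% of the stretch of the path in which the bonds change. For the new carbon-carbon link, C8-C9 is half changed at 55% of that stretch.

The calculation settles the sequence in these terms: along the path C8-C9 lags behind O5-C6.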